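Start with what sits on the reacting atoms. The first partner, `c1ccc([N+:9](=[CH2:3])[O-:8])cc1`, carries an unsubstituted methylene end, C3, double-bonded to N9. N9 bears the phenyl ring and a formal positive charge, and O8 on it bears the formal negative charge. The second partner, `CC/[CH:2]=[CH:4]/C=O`, has a double bond between C2 and C4. C2 holds the ethyl group and C4 holds the aldehyde group. In the product, `CC[C@@H:2]1[CH2:3][N:9](c2ccccc2)[O:8][C@H:4]1C=O`, these five atoms make up a saturated ring, with the ethyl group and the aldehyde group on neighbouring ring carbons.

Reading the two sides against each other gives the bookkeeping. C3-C2 forms and O8-C4 forms. C3-N9 drops to a single bond, and C2-C4 drops to a single bond as well. The reacting atoms form a ring of five atoms at the transition state, which is the endo one, with the enal s-cis.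

That leaves the questions a drawing cannot settle. Where on the path does the transition state lie? Do the carbon-carbon bond and the carbon-oxygen bond close together, or one after the other? How high is the climb?

Two conventions are needed to follow the path: the charges are IAO charges and the bond orders are of Wiberg's kind, in the IAO basis, and what follows is electronic energy at B3LYP-D3(BJ)/def2-SVP in the gas phase wherever nothing else is named, with each barrier counted from the complex of the two partners.

On the way up, the things to look at are the two gaps that have to close, from the methylene carbon to the ethyl-bearing carbon and from the oxygen to the aldehyde-bearing carbon. In the calculation, at 24% of the stretch of the path in which the bonds change the electronic energy at B3LYP-D3(BJ)/def2-SVP in the gas phase is 6.8 kcal/mol above the complex of the two partners, with C3-C2 at 2.32 Å (bond order 0.22), O8-C4 at 2.49 Å (0.11).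

Where is the top? According to the computed path, the transition state comes at 40% of the stretch of the path in which the bonds change. The height there is a barrier in electronic energy above the complex of the two partners at B3LYP-D3(BJ)/def2-SVP in the gas phase that comes to 8.5 kcal/mol. A single-point energy on the same geometry gives a barrier in electronic energy above the complex of the two partners at ωB97M-V/def2-TZVP//B3LYP-D3(BJ)/def2-SVP in the gas phase that comes to 13.9 kcal/mol.

Past the top, the same two gaps are worth a second look, along with the energy relative to the starting complex. On the product side, at 75% of the stretch of the path in which the bonds change the electronic energy at B3LYP-D3(BJ)/def2-SVP in the gas phase is 1.5 kcal/mol below the complex of the two partners, with C3-C2 at 1.61 Å (bond order 0.89), O8-C4 at 1.99 Å (0.51).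

What remains is the sequence of the two new bonds. Is there a resting point between them? The computed profile says that the path has a single stage. As for the sequence within it, along the path O8-C4 lags behind C3-C2.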